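`C[N@+:4](c1ccco1)([CH2:1][C:7]#[CH:6])[O-:2]>>C[N:4](c1ccco1)[O:2][CH:6]=[C:7]=[CH2:1]`

`C[N@+:4](c1c(F)c(F)c(F)c(F)c1F)([CH2:1][C:7]#[CH:6])[O-:2]>>C[N:4](c1c(F)c(F)c(F)c(F)c1F)[O:2][CH:6]=[C:7]=[CH2:1]`

Read from left to right, both reactions drawn here are of one class: each is a [2,3] shift of propargylamine N-oxides to O-allenyl hydroxylamines.

Both reactions start from the same framework. A nitrogen, N4, carries a methyl group, an oxygen, O2, and a propargyl chain. N4 has a formal positive charge and O2 a formal negative charge, so each starting molecule is an amine oxide. The chain begins at the methylene carbon C1, which is bonded to N4, continues to C7 and ends at the terminal alkyne carbon C6, with a triple bond between C7 and C6.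

The bond changes are the same in the 2-furyl member and the pentafluorophenyl member. C6-O2 forms and C1-N4 breaks. C7-C1 rises to a double bond, and C6-C7 is drawn triple on the left and double on the right. The bond between N4 and O2 stays in place.

The one group that changes is the third carbon-bound group on nitrogen, apart from the methyl group and the chain. The 2-furyl member has a five-membered furan ring, attached through the carbon next to the ring oxygen. The pentafluorophenyl member has a six-membered benzene ring with fluorine on all five free ring carbons. In each member this group sits directly on N4, an atom at which a bond breaks, and it stays there in the product.

Each product is a neutral hydroxylamine: N4 holds the methyl group, its ring and O2, and O2 is bonded to C6 of an allene that runs C6, C7, C1, with C1 as the methylene end.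

Every barrier below is computed at B3LYP-D3(BJ)/def2-SVP in the gas phase; a barrier means, for both members, the height above the reactant at its lowest located minimum; no lower barrier is named where the two lie within 1.0 kcal/mol; one set of geometries, from B3LYP-D3(BJ)/def2-SVP, serves both kinds of energy, and the harmonic frequencies come from there too; the free energies are for 298.15 K, each molecule taken as an ideal gas at 1 atm.

In electronic energy the calculation gives 10.8 kcal/mol for the 2-furyl member and 11.6 kcal/mol for the pentafluorophenyl member; with 0.8 kcal/mol between the two, the barriers are too close to call.

The 2-furyl member's barrier stands at 9.0 kcal/mol and the pentafluorophenyl member's at 10.1 kcal/mol in free energy; the 2-furyl member's is the lower by 1.1 kcal/mol.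

Going from electronic energy to free energy, the barrier of the 2-furyl member moves by -1.8 kcal/mol, that of the pentafluorophenyl member by -1.5 kcal/mol; the pentafluorophenyl member's barrier less the 2-furyl member's makes a gap of +0.8 kcal/mol before the change and of +1.1 kcal/mol after, a move of 0.3 kcal/mol.

For the 49 pairs counted in this class, which 39 reactions make up, 1.8 kcal/mol is the median size of a barrier's move and 0.3 kcal/mol that of a gap's; eight of ten gaps move by 1.1 kcal/mol or less; of the 18 pairs whose gap is called in electronic energy, the order in free energy is the same in 14, the reverse in none and too close to call in 4; this pair is among those counted.

Should a further pair of this class come up, what the gap is in electronic energy serves as the estimate in free energy, and eight of ten stay within 1.1 kcal/mol of that; a barrier by itself moves by 1.8 kcal/mol in the median, at least twice as far as a gap (0.3 kcal/mol); none of these numbers says how accurate the harmonic treatment is.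

The gap of this pair moves by 0.3 kcal/mol, which lies within the 1.1 kcal/mol that covers eight cases of ten; in electronic energy the two are too close to call; in free energy the 2-furyl member has the lower barrier.

How often such an estimate holds was counted on some computed cases of the class; for further cases it may hold less often.

Outside that comparison, on the same geometries, the more reliable ωB97M-V/def2-TZVP gives electronic barriers of 21.1 kcal/mol for the 2-furyl member and 20.9 kcal/mol for the pentafluorophenyl member. In free energy, by the same corrections as above, they become 19.3 kcal/mol for the 2-furyl member and 19.4 kcal/mol for the pentafluorophenyl member, so there the two barriers are too close to rank.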